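Let us start from the bonds to be made and broken, and for that you need the reaction with its labels: `CC(=O)N(C)[C:5]1=[C:10](Cl)[C:6](=[O:7])[C:1](=[O:9])[O:4]1>>CC(=O)N(C)[C:5]([C:10](Cl)=[C:6]=[O:7])=[O:4].[C-:1]#[O+:9]`. Which bonds have to break? O4-C1 and C1-C6 break. Which bonds have to form? None between atoms that are apart in the reactant: every other change in this step happens in a bond that is already there.

What are you looking at on the left? The ring as drawn has five atoms: C5, C10, C6, C1 and O4. C5 carries a nitrogen with a methyl group and an acetyl group, and C10 carries chlorine. C5 and C10 share the ring's double bond. C6 and C1 are neighbouring carbonyl carbons, with O7 on C6 and O9 on C1.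

Now walk round the ring. When O4-C1 and C1-C6 break, C1 leaves the ring with O9 attached. What is that fragment? It is carbon monoxide, and C1-O9 rises to a triple bond. What happens at O4? Its sole partner is now C5, and O4-C5 rises to a double bond. C5 thus becomes a carbonyl carbon bonded to the nitrogen. And at the other end? With C1 gone from C6, C6-C10 rises to a double bond, and C10-C5 drops to a single bond. C10, C6 and O7 now form a ketene unit, with the chlorine still on C10. The ring is gone, and one molecule has become two.

How high is the saddle point of this fragmentation? Each number in a solvent rests on single points at the gas-phase geometries, in electronic energy at B3LYP-D3(BJ)/def2-SVP, and is set against the gas phase; the barrier is counted from the minimum at the reactant end of the path; up to 0.5 kcal/mol counts as about the same. The calculation finds a barrier of 28.3 kcal/mol in the gas phase. With the conductor-like model, acetonitrile raises the barrier by 3.6 kcal/mol; toluene raises it by 1.9 kcal/mol. With SMD, acetonitrile raises the barrier by 4.8 kcal/mol; toluene raises it by 2.8 kcal/mol. Between the conductor-like model and SMD the barrier differs most for acetonitrile: by 1.2 kcal/mol, SMD's being the higher. Charges are IAO charges. The labelled atoms are the ring atoms C5, C10, C6, C1 and O4 and the carbonyl oxygens O7 and O9; at them O4-C1 and C1-C6 break, O4-C5 and C6-C10 rise to double bonds, C1-O9 rises to a triple bond and C10-C5 drops to a single bond. The labelled atoms bear about as much charge, whatever its sign, at the transition state as at the reactant end of the path. Of every 100 steps computed alike whose labelled atoms bear about as much charge, signs aside, at the transition state, acetonitrile in the conductor-like model lowers the barrier in 48, leaves it about the same in 35 and raises it in 17: this step is one of the 17 with the higher barrier; in SMD acetonitrile raises this step's barrier.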